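Read as drawn, the step `COC(=O)[CH:1]=[N+:3]=[N-:6].C[CH:2]=[S:7]>>COC(=O)[C@@H:1]1[N:3]=[N:6][C@H:2](C)[S:7]1` brings together two small molecules. C1 bears an ester group and one hydrogen and is bound to N3, which leads on to the terminal N6. In the other molecule, C2 bears a methyl group and one hydrogen and is doubly bonded to S7. Two bonds form, C1-S7 and N6-C2, and a five-membered ring closes that holds C1, N3, N6, C2 and S7. C1-N3 and S7-C2 each drop to a single bond. The step drawn here, read from left to right, is a 1,3-dipolar cycloaddition of a diazo compound to a thiocarbonyl group.

The saddle point and the minima on both sides were optimised at B3LYP-D3(BJ)/def2-SVP in the gas phase, and every other level discussed here is a single point on those geometries. At the saddle point the reacting atoms form a ring of five atoms, and the non-reacting carbonyl group on C1 is s-cis, its oxygen on the same side of its bond to C1 as the double bond C1-N3. How high is the barrier at the geometry's own level, what do the other levels give for these structures, and how far does each stand from the first value? The discussion concerns this one saddle point alone. Throughout, energies are given in electronic energy at B3LYP-D3(BJ)/def2-SVP in the gas phase, unless something else is named, and a barrier is counted from the separated molecules.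

For this step the calculation gives a barrier of 3.8 kcal/mol in electronic energy above the separated molecules at B3LYP-D3(BJ)/def2-SVP in the gas phase. Take next the level that shares its functional with the geometry's own and differs in basis set alone, which returns a barrier of 6.8 kcal/mol in electronic energy above the separated molecules at B3LYP-D3(BJ)/def2-TZVP//B3LYP-D3(BJ)/def2-SVP in the gas phase. Two levels of a second functional come next, on two basis sets. The first of them returns a barrier of 5.5 kcal/mol in electronic energy above the separated molecules at M06-2X/6-31G(d)//B3LYP-D3(BJ)/def2-SVP in the gas phase. The second returns a barrier of 6.9 kcal/mol in electronic energy above the separated molecules at M06-2X/6-311+G(d,p)//B3LYP-D3(BJ)/def2-SVP in the gas phase. A third functional, on the basis set of the geometry's own level, completes the set with a barrier of 7.9 kcal/mol in electronic energy above the separated molecules at ωB97X-D/def2-SVP//B3LYP-D3(BJ)/def2-SVP in the gas phase.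

Now the two sides of the step. The geometry's own level gives a reaction energy of -25.4 kcal/mol in electronic energy between the separate, relaxed molecules of the two sides at B3LYP-D3(BJ)/def2-SVP in the gas phase. The level that shares its functional gives a reaction energy of -21.8 kcal/mol in electronic energy between the separate, relaxed molecules of the two sides at B3LYP-D3(BJ)/def2-TZVP//B3LYP-D3(BJ)/def2-SVP in the gas phase. The second functional gives a reaction energy of -32.5 kcal/mol in electronic energy between the separate, relaxed molecules of the two sides at M06-2X/6-31G(d)//B3LYP-D3(BJ)/def2-SVP in the gas phase on its first basis set. On its other basis set it gives a reaction energy of -29.3 kcal/mol in electronic energy between the separate, relaxed molecules of the two sides at M06-2X/6-311+G(d,p)//B3LYP-D3(BJ)/def2-SVP in the gas phase. The third functional gives a reaction energy of -29.4 kcal/mol in electronic energy between the separate, relaxed molecules of the two sides at ωB97X-D/def2-SVP//B3LYP-D3(BJ)/def2-SVP in the gas phase.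

What separates each barrier from the value at the geometry's own level? Taking the levels in the same order, set against B3LYP-D3(BJ)/def2-SVP, B3LYP-D3(BJ)/def2-TZVP//B3LYP-D3(BJ)/def2-SVP raises the barrier, counted from the separated molecules, by 3.0 kcal/mol, both in electronic energy in the gas phase. With the second functional, set against B3LYP-D3(BJ)/def2-SVP, M06-2X/6-31G(d)//B3LYP-D3(BJ)/def2-SVP raises the barrier, counted from the separated molecules, by 1.7 kcal/mol, both in electronic energy in the gas phase. On its other basis set, set against B3LYP-D3(BJ)/def2-SVP, M06-2X/6-311+G(d,p)//B3LYP-D3(BJ)/def2-SVP raises the barrier, counted from the separated molecules, by 3.1 kcal/mol, both in electronic energy in the gas phase. For the third functional, set against B3LYP-D3(BJ)/def2-SVP, ωB97X-D/def2-SVP//B3LYP-D3(BJ)/def2-SVP raises the barrier, counted from the separated molecules, by 4.1 kcal/mol, both in electronic energy in the gas phase.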